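`CO[C:6]([CH:7]=[CH2:2])=[CH2:1].C[C:3](c1ccccc1)=[S:9]`

Notes for later: the bonds to keep straight by label are C1-C3, C2-S9 and C3-S9, all across `CO[C:6]([CH:7]=[CH2:2])=[CH2:1].C[C:3](c1ccccc1)=[S:9]>>CO[C:6]1=[CH:7][CH2:2][S:9][C@@:3](C)(c2ccccc2)[CH2:1]1`.

The step drawn here, read from left to right, is a hetero-Diels-Alder reaction of a diene with a thiocarbonyl compound.

On the left stand two molecules. The diene `[CH2:2]=[CH:7][C:6](=[CH2:1])OC` is a four-carbon chain, running C1, C6, C7, C2, with double bonds at C1-C6 and C7-C2 and a methoxy group on C6. C1 and C2 are its two methylene ends, and C7 carries one hydrogen. The thiocarbonyl compound `C[C:3](=[S:9])c1ccccc1` has its double bond at C3-S9, and C3 bears a methyl group and a phenyl group. On the right stands one molecule, `COC1=CCS[C@@](C)(c2ccccc2)C1`.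

Two bonds are new. C1-C3 forms, joining the methylene end next to the methoxy-bearing C6 to the thiocarbonyl carbon. C2-S9 forms, joining the methylene end next to C7 to sulfur. No pair of atoms loses its connection; each of the three drawn double bonds gives up one bond instead. C1-C6 drops to a single bond, C7-C2 drops to a single bond, and C3-S9 drops to a single bond. C6-C7 rises to a double bond. The product's ring has six atoms, one of them sulfur. C3 is now a stereocentre, drawn as a single enantiomer, carrying S9, C1, the methyl group and the phenyl group.

In this class two molecules become one; both reaction energies are taken between the separate, relaxed molecules of the two sides, the reactant side's energy being taken off the product side's; geometries, harmonic frequencies and energies are all computed at B3LYP-D3(BJ)/def2-SVP in the gas phase; free energies are for ideal gases at 298.15 K, each species at 1 atm; the entropy term of a correction is minus that temperature times the change of entropy, so a loss of entropy gives it a plus sign. This step has an electronic reaction energy of -35.4 kcal/mol; in free energy it stands at -17.0 kcal/mol: a correction of +18.4 kcal/mol. Two molecules end as one, so free motion has turned into vibration: the entropy term alone comes to +15.6 kcal/mol; the rest of the correction, +2.8 kcal/mol, is zero-point energy and thermal enthalpy. Whatever the class, over 30,148 computed steps in which two molecules become one, the largest with 28 non-hydrogen atoms, +18.1 kcal/mol is the median correction, and from +16.0 kcal/mol to +19.8 kcal/mol lie four in five; a step of an unknown class can go by the rule by the count of molecules: add 18.1 kcal/mol to its electronic reaction energy, with a margin of 2.1 kcal/mol. That count is mostly of cycloadditions, though, and a whole class of any kind can lie outside its margin, often at about 15 kcal/mol. Among 160 counted steps of this class the median correction is +17.9 kcal/mol; +16.9 kcal/mol to +18.9 kcal/mol holds four in five; this step lies inside that range. The class's own rule puts the reaction energy in free energy of a further step of the class at its electronic reaction energy plus 17.9 kcal/mol, margin 1.0 kcal/mol, and at least four in five of the counted corrections lie that near the median; a margin here is on the correction alone, not on the reaction energy's own accuracy. For this step the estimate by the count of molecules is -17.3 kcal/mol, the computed value -17.0 kcal/mol: 0.3 kcal/mol away, inside the count's margin of 2.1 kcal/mol. Worked with the class's median, -35.4 kcal/mol plus 17.9 kcal/mol comes to -17.5 kcal/mol, which lies 0.5 kcal/mol from the computed -17.0 kcal/mol, inside the class's margin of 1.0 kcal/mol; the nearer estimate is the one by the count of molecules.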